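The ring of atoms in which the bonds change stands at the saddle point of this reaction: `C[CH2:4][CH2:6][NH2:2].[H]/[N:1]=[CH:7]/ON>>[NH:2]=[CH2:6].C[CH2:4][CH:7](ON)[NH2:1]`. A carbon-carbon bond forms, a hydrogen-nitrogen bond forms, a carbon-carbon bond breaks, a hydrogen-nitrogen bond breaks, a carbon-nitrogen single bond becomes a double bond and a carbon-nitrogen double bond becomes a single bond: this pattern the step shares with the other members of its class, steps that start from two molecules, all from a public data set, all recomputed at one level. Of a structure only the changing bonds, and which of them have an atom in common, decide on membership; 10 non-hydrogen atoms is the largest member's size.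

Which molecules meet? One is propylamine, `C[CH2:4][CH2:6][NH2:2]`, a chain of three carbons: a methyl group on C4, and then C6, a methylene end that bears the amino nitrogen N2. H2 is one of the two hydrogens on N2. The other is the imine `[H]/[N:1]=[CH:7]/ON`. Its N1 bears one hydrogen and is double-bonded to C7, and C7 bears one hydrogen and an aminooxy group, attached through oxygen.

Which atoms does the ring hold, and what changes in it? At the saddle point the reacting atoms C4, C6, N2, H2, N1 and C7 make up a ring of six. C6-C4 breaks, and C4-C7 forms, with the methyl group staying on C4. N2-H2 breaks, and H2-N1 forms. C6-N2 rises to a double bond, and C7-N1 drops to a single bond.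

What comes out? Two molecules do. Methanimine, `[CH2:6]=[NH:2]`, has two hydrogens on C6 and one on N2. In `C[CH2:4][CH:7]([NH2:1])ON`, C7 now bears an ethyl group, an amino group with N1 as its nitrogen, the aminooxy group and one hydrogen.

B3LYP-D3(BJ)/def2-SVP, gas phase, for energies, geometries and harmonic frequencies alike; in this class two molecules meet at the saddle point, and both barriers count from the separated molecules. No vibration is ever at rest; what all of them keep at absolute zero is the zero-point energy, and its change enters the barrier. This step's barrier: 76.4 kcal/mol in electronic energy, 73.1 kcal/mol with zero-point energy; the correction is -3.3 kcal/mol. Counted over 91 of the class's steps, the correction has a median of -1.6 kcal/mol; the middle four fifths reach from -3.0 kcal/mol to -0.1 kcal/mol; the step told here lies under that range. Taking 1.6 kcal/mol off the electronic barrier of each of these steps gave the one with zero-point energy to within 1.5 kcal/mol in at least four cases in five: the margin to keep. Here: 76.4 kcal/mol less 1.6 kcal/mol leaves 74.8 kcal/mol, against 73.1 kcal/mol computed: 1.7 kcal/mol apart, outside the margin. B3LYP-D3(BJ)/def2-SVP puts this step's electronic barrier too low: on the same geometries ωB97M-V/def2-TZVP gives 88.6 kcal/mol.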